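In the reaction as drawn, `COc1cccc([C-:5]([CH:1]=[CH2:6])[N+:2]#[C:8]C)c1>>COc1cccc([C:5]2=[CH:1][CH2:6][C:8](C)=[N:2]2)c1`, C5 carries the formal negative charge and a phenyl ring with a methoxy group meta to the point of attachment, while C8 carries a methyl group. As drawn, from left to right, this step is a 1,5-electrocyclisation of a C-vinyl nitrile ylide. The reactant is an open chain of five reacting atoms. Its vinyl group is attached to C5 through C1 and has C6 as its methylene end. C5 is also bonded to N2, which bears the formal positive charge and is joined to C8 by a triple bond. C6 and C8 stand at the two ends of the chain. One bond forms, C8-C6, and no bond breaks. C5-C1 rises to a double bond, C1-C6 drops to a single bond, and C8-N2 goes from a triple to a double bond. The new bond closes a five-membered ring of C5, C1, C6, C8 and N2, with C6 as a ring methylene between C1 and C8, and the product carries no formal charges. Both barriers count from the reactant at its lowest located minimum, at B3LYP-D3(BJ)/def2-SVP in the gas phase, with geometries and harmonic frequencies of that level; in this class one molecule passes through the saddle point. Vibrations keep half a quantum each even at absolute zero: the zero-point energy; its change on the way to the saddle point goes into the barrier. With zero-point energy the barrier of this step reads 11.2 kcal/mol, in electronic energy 11.7 kcal/mol: they differ by the correction, -0.5 kcal/mol. In the 73 steps counted for this class the median correction is -0.5 kcal/mol, four in five from -0.6 kcal/mol to -0.3 kcal/mol; this step's correction lies inside that range. With only the electronic barrier of a further step in hand: take off 0.5 kcal/mol, keep 0.2 kcal/mol as margin; at least four of five counted steps lay inside. On this step the rule predicts 11.2 kcal/mol, the calculation finds 11.2 kcal/mol, 0.0 kcal/mol away, inside the margin.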